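The question is which bonds this step makes and breaks, and what margin its class asks for on a further step. In `C[C:1]([CH3:10])=[CH:2][CH-:6][N+:3]#[C:8]c1ccncc1>>C[C:1](=[CH2:10])/[CH:2]=[CH:6]\[N:3]=[CH:8]\c1ccncc1`, C10 is a methyl carbon on C1 and carries H10, C1 bears a second methyl group, and C8 carries a pyridine ring through the ring carbon para to the ring nitrogen. As drawn, from left to right, this step is a [1,6] shift of hydrogen from a methyl group, cis to the dipole on the far carbon of the vinyl group, to the nitrile carbon of a C-vinyl nitrile ylide, giving a 2-azatriene. The reactant has a formal positive charge on N3 and a formal negative charge on C6. C6 carries one hydrogen and stands between C2 and N3. C2 also carries one hydrogen and is double-bonded to C1. N3 is triply bonded to C8, which has no hydrogen in the reactant. The product is an uncharged open chain with three double bonds, running from C10 through C1, C2, C6 and N3 to C8. The new bond on the product side is C8-H10, and the bond that is gone is C10-H10: H10 passes from C10 to C8. C10-C1 rises to a double bond, C2-C6 rises to a double bond, and C1-C2 drops to a single bond. The carbon-nitrogen triple bond of the reactant is drawn as a double bond in the product. C8 in the product bears the former H10, N3 and the pyridine ring. Both levels are run on one set of geometries, from B3LYP-D3(BJ)/def2-SVP; by reaction energy is meant the difference between the reactant and the product, each at its lowest located minimum; the comparison is of electronic energies in the gas phase. This step's reaction energy reads -24.7 kcal/mol at B3LYP-D3(BJ)/def2-SVP and -27.9 kcal/mol at ωB97M-V/def2-TZVP, a shift of -3.2 kcal/mol. Within the class, over 166 counted steps, the same change of level shifts the reaction energy by -4.0 kcal/mol in the median, by -5.5 kcal/mol to -2.6 kcal/mol in eight of ten; this step, one of those counted, lies inside that span. For a further step in this class, the class's rule gives that step's reaction energy at ωB97M-V/def2-TZVP as the one at B3LYP-D3(BJ)/def2-SVP less 4.0 kcal/mol, give or take 1.5 kcal/mol, as far as that span reaches from the median; it is the shift's spread that the margin measures: how near either level comes to the true value is another matter. On this step: -24.7 kcal/mol less 4.0 kcal/mol gives -28.7 kcal/mol; at ωB97M-V/def2-TZVP the calculation gives -27.9 kcal/mol; the two values lie 0.8 kcal/mol apart, inside the margin; taken over unchanged, the value at B3LYP-D3(BJ)/def2-SVP would lie 3.2 kcal/mol from the one at ωB97M-V/def2-TZVP.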